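`C=CC[N+:3](=[CH2:2])[O-:6].C1CC1[C:8]#[CH:4]`

The ring in which the bonds of this step change is a ring of five reacting atoms at the saddle point, C2, N3, O6, C8 and C4, and the reaction that passes through it is drawn as `C=CC[N+:3](=[CH2:2])[O-:6].C1CC1[C:8]#[CH:4]>>C=CC[N:3]1[CH2:2][CH:4]=[C:8](C2CC2)[O:6]1`. The step drawn here, read from left to right, is a 1,3-dipolar cycloaddition of a nitrone to an alkyne.

The two molecules can be read from the left side of that scheme. The nitrone is `C=CC[N+:3](=[CH2:2])[O-:6]`: N3 carries a formal positive charge and is doubly bonded to the methylene carbon C2, O6 is singly bonded to N3 and carries a formal negative charge, and the remaining substituent on N3 is an allyl group, joined through its methylene carbon. That allyl group thus sits directly on the middle atom of the three-atom unit C2, N3, O6, next to both of its ends. C2 itself carries two hydrogens and no other substituent. The alkyne is `[CH:4]#[C:8]C1CC1`: C4 is the terminal carbon and carries one hydrogen, and C8, the internal carbon, carries a cyclopropyl group.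

Two bonds form. C2-C4 forms between the methylene end of the nitrone and the hydrogen-bearing end of the alkyne, and O6-C8 forms between the oxygen and the carbon that bears the cyclopropyl group. No bond is drawn as breaking outright. C2-N3 drops to a single bond. C4-C8, a triple bond in the alkyne, is drawn as a double bond in the product. N3-O6 is drawn as a single bond on both sides of the arrow, and the formal charges on N3 and O6 are gone in the product.

The product is `C=CC[N:3]1[CH2:2][CH:4]=[C:8](C2CC2)[O:6]1`. In it N3, C2, C4, C8 and O6 close a five-membered ring, with N3 bonded to O6, and the ring holds one carbon-carbon double bond, between C4 and C8. The allyl group stays on N3, and its own double bond is drawn unchanged. The cyclopropyl group stays on C8, and its three-membered ring is drawn intact. C4 keeps its hydrogen and C2 its two hydrogens.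

What the drawings fix is the connectivity at the two ends of the path; the position of the saddle point between those ends is a matter for the calculation.

Counted from the complex of the two partners, the energies are electronic, at B3LYP-D3(BJ)/def2-SVP in the gas phase; how far a bond has come is measured by the share made of its change in Wiberg bond order from end to end of the path. The barrier comes to 14.6 kcal/mol, the reaction energy to -44.5 kcal/mol. The saddle point has C2-C4 at 2.15 Å (bond order 0.36) and O6-C8 at 2.21 Å (bond order 0.27). 31%: so far, on the mean, the two forming bonds have come at the saddle point; over 223 steps of the class, computed alike, the median is 31%, and the middle eight tenths run from 28% to 33%: this step lies inside that span. These steps split at their median reaction energy, -43.3 kcal/mol: the more downhill half has its saddle points at a median of 29%, the other half at 32%: in this class the bonds have come less far at the saddle points of the more downhill steps; this step is of the more downhill half. Beside two other classes computed alike, from the most downhill on, each with its median reaction energy and the median of how far the bonds have come at its saddle points: this step's class, 223 steps: -43.3 kcal/mol, 31%; a 1,3-dipolar cycloaddition of an azimine to an alkene, 45 steps: -26.9 kcal/mol, 39%; a cheletropic loss of carbon monoxide from a cyclic ketone to a diene, 333 steps: +28.4 kcal/mol, 58%.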